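`CC[CH:1]=[N+:5]=[N-:7].COC[C:8]#[CH:9]>>CC[C@H:1]1[N:5]=[N:7][C:8](COC)=[CH:9]1`

`[CH2:1]=[N+:5]=[N-:7].COC[C:8]#[CH:9]>>COC[C:8]1=[CH:9][CH2:1][N:5]=[N:7]1`

The pair shown is made of two reactions of a single class: each time, from left to right as drawn, a 1,3-dipolar cycloaddition of a diazo compound to an alkyne.

Both the ethyl member and the hydrogen member start from one and the same alkyne, whose triple bond joins C8 and C9; C8 carries a methoxymethyl group and C9 a hydrogen. Its partner on the left-hand side is a diazo compound, a chain of C1, N5 and N7, drawn with a positive charge on N5 and a negative charge on N7. On the right-hand side of each reaction stands one uncharged molecule, a five-membered ring of C1, N5, N7, C8 and C9. The right-hand side has two bonds that the left-hand side lacks: C1-C9 and N7-C8. No bond is gone altogether. C1-N5 drops to a single bond, and C9-C8 drops to a double bond. The one change from member to member is on C1. In the ethyl member, C1 carries an ethyl group and one hydrogen on the left-hand side, and it keeps both as a ring carbon on the right-hand side. In the hydrogen member, a second hydrogen takes the place of that ethyl group, on both sides. Either way, the varied group sits directly on an atom whose bonds change.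

Either member's reaction energy is a difference between the separate, relaxed molecules of the two sides: right-hand side less left-hand side; only the level changes; the reaction energies stay electronic and in the gas phase; reactants and products keep the structures optimised at B3LYP-D3(BJ)/def2-SVP, at whichever level their energy is computed; which member has the lower, that is the more negative, reaction energy is said only for differences above 1.0 kcal/mol. At M06-2X/def2-TZVP the reaction energy of the ethyl member is -56.0 kcal/mol and that of the hydrogen member -54.6 kcal/mol; the ethyl member's reaction energy is the lower of the two, by 1.4 kcal/mol. For the reaction energy at ωB97M-V/def2-TZVP the calculation returns -60.7 kcal/mol for the ethyl member and -58.9 kcal/mol for the hydrogen member: the ethyl member is lower in reaction energy by 1.8 kcal/mol. Run the hydrogen member's reaction forwards and the ethyl member's backwards, on paper: the energy of that exchange is the hydrogen member's reaction energy less the ethyl member's. The ethyl member's reaction energy shifts by -4.7 kcal/mol between M06-2X/def2-TZVP and ωB97M-V/def2-TZVP; the hydrogen member's shifts by -4.3 kcal/mol; the difference reads +1.4 kcal/mol at M06-2X/def2-TZVP and +1.8 kcal/mol at ωB97M-V/def2-TZVP and so changes by 0.4 kcal/mol. Within the class (566 counted pairs from 491 reactions), the median shift of a reaction energy is 5.2 kcal/mol in size, the median change of a difference 0.4 kcal/mol; eight in ten differences change by 0.7 kcal/mol or less; a lower member is named at M06-2X/def2-TZVP in 446 pairs; at ωB97M-V/def2-TZVP that member stays lower in 436, gives way in none, and the call is too close in 10; this pair was itself counted for the class. In the case of one more pair from this class, take the difference as it stands at M06-2X/def2-TZVP and use that value at ωB97M-V/def2-TZVP: eight pairs out of ten stay within 0.7 kcal/mol; the ranking is kept in 436 of 446 ranked pairs; a difference changes by 0.4 kcal/mol in the median, a reaction energy on its own shifts by 5.2 kcal/mol: at least twice as much; the 0.7 kcal/mol reflects how the differences scatter, not how accurate either level is. This pair: a change of 0.4 kcal/mol in the difference, within the 0.7 kcal/mol that covers eight pairs in ten; the ethyl member stays the lower member, at M06-2X/def2-TZVP and at ωB97M-V/def2-TZVP.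

How often such an estimate holds was counted on some computed cases of the class; for further cases it may hold less often.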